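Start with the groups you can read off `CCO[c:1]1nc[cH:2][n:6][n:4]1.CC(C)(F)[C:3]#[CH:5]>>CCO[c:1]1nc[cH:2][cH:5][c:3]1C(C)(C)F.[N:6]#[N:4]`. On the left you see a six-membered ring with three nitrogens. C1 carries the ethoxy group and sits between two ring nitrogens, one of them N4. C2 carries a hydrogen and is bonded to N6. N4 and N6 are bonded to each other, so these two atoms can leave as the dinitrogen on the right of the arrow. On the alkyne, C3 carries a carbon with a fluorine and two methyl groups, and C5 carries a hydrogen.

Partner A is `CCO[c:1]1nc[cH:2][n:6][n:4]1`, which bears C1, C2, N4 and N6, and partner B is `[CH:5]#[C:3]C(C)(C)F`, which bears C3 and C5. The step drawn here, read from left to right, is a Diels-Alder reaction of a triazine or pyridazine with an alkyne in which dinitrogen leaves in the same kinetic step. From the saddle point the path followed at this level leads down to the aromatic ring and dinitrogen and passes the bicyclic adduct's geometry without stopping at a minimum.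

Which bonds have to change? C1-C3 and C2-C5 form, while C1-N4 and N6-C2 break. In the new six-membered ring, the fluorinated group therefore stands on the carbon next to the ethoxy carbon. By bond order is meant the Wiberg bond order in the IAO basis, by charge the IAO charge, at B3LYP-D3(BJ)/def2-SVP. Now you have two open questions. Do all four bonds change at once? And where does the saddle point lie between the two ends?

Begin with the geometry. The saddle point, with a single imaginary frequency of 529i cm-1, has lengths of 2.35 Å for C1-C3 and 2.00 Å for C2-C5 and 1.39 Å for C1-N4 and 1.39 Å for N6-C2 at the transition state. For comparison, the reactant has C1-N4 at 1.35 Å at the reactant end of the path and N6-C2 at 1.34 Å.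

How far has each bond come? C2-C5 has made 31% of its change in bond order at the transition state, and C1-C3 has made 20% of its change in bond order. For the pair that breaks, C1-N4 has made 12% of its change in bond order, and N6-C2 has made 17% of its change in bond order. On average the four forming and breaking bonds stand at 20% of their change in bond order, and this is an early transition state. As for the sequence, along the path C1-N4 lags behind C2-C5, and along the path N6-C2 lags behind C1-C3. What is the shape of the whole path? The path runs in two stages through a single transition state, with no minimum between them.

Does charge pass from one molecule to the other? The calculation finds a net charge of 0.01 e on partner A at the transition state and a net charge of -0.01 e on partner B at the transition state.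

Now the energies. Unless the sentence names something else, read every energy as electronic energy at ωB97M-V/def2-TZVP on geometries from B3LYP-D3(BJ)/def2-SVP in the gas phase and every barrier as measured from the separated molecules. What does it cost you to bend each molecule into shape? Partner A takes 21.6 kcal/mol of electronic energy to distort partner A into its transition-state shape at B3LYP-D3(BJ)/def2-SVP in the gas phase. Partner B takes 16.2 kcal/mol of electronic energy to distort partner B into its transition-state shape at B3LYP-D3(BJ)/def2-SVP in the gas phase. Set against these costs stands an electronic interaction energy of -18.1 kcal/mol between the two distorted partners at the transition state at B3LYP-D3(BJ)/def2-SVP in the gas phase.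

How high is the climb? The computed path has a barrier that comes to 25.2 kcal/mol in electronic energy above the separated molecules at ωB97M-V/def2-TZVP//B3LYP-D3(BJ)/def2-SVP in the gas phase. And where does the step end? It ends with a -102.5 kcal/mol reaction energy in electronic energy between the separate, relaxed molecules of the two sides at ωB97M-V/def2-TZVP//B3LYP-D3(BJ)/def2-SVP in the gas phase.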